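`C[C:1]1=[C:5](C(F)F)[CH2:4]O[CH2:6]1>>C[c:1]1[c:5](C(F)F)[cH:4]o[cH:6]1.[H][H]`

`C[C:1]1=[C:5](Oc2ccccc2)[CH2:4]O[CH2:6]1>>C[c:1]1[c:5](Oc2ccccc2)[cH:4]o[cH:6]1.[H][H]`

The pair shown is made of two reactions of a single class: from left to right as drawn, a loss of dihydrogen from a five-membered ring (a 1,4-elimination across the ring) each time.

Same in the difluoromethyl member and the phenoxy member: the left-hand side is one molecule, a five-membered ring of four carbons and one oxygen. The ring oxygen stands between C4 and C6, C1 carries a methyl group, and a double bond joins C1 and C5. The right-hand side is two molecules: the ring compound and dihydrogen.

Between the two sides, H4-H6 forms, and that new bond is the dihydrogen. H4-C4 breaks and C6-H6 breaks, so C4 and C6 each carry two hydrogens on the left and one on the right. Inside the ring as drawn, C4-C5 rises to a double bond, C1-C6 rises to a double bond, and C5-C1 drops to a single bond.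

The one changed group stands on C5 on both sides. In the difluoromethyl member it is bound to C5 through its carbon, in the phenoxy member through its oxygen. C5 gives up no hydrogen, but it is an atom of C4-C5 and of C5-C1. C4, which gives up H4, is its direct neighbour. C6, which gives up H6, lies two bonds from C5, reached through C1.

Lower means more negative or less positive, and a lower member is named only where the two differ by more than 1.0 kcal/mol; the same structures, those optimised in the gas phase, are used in both media; the level B3LYP-D3(BJ)/def2-SVP and electronic energy are common to the four reaction energies; both reaction energies are defined alike: the difference between the separate, relaxed molecules of the two sides, with the left-hand side subtracted.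

In the gas phase the reaction energy of the difluoromethyl member is 13.4 kcal/mol and that of the phenoxy member 15.5 kcal/mol; the two differ by 2.1 kcal/mol, with the difluoromethyl member the lower.

The difluoromethyl member has a reaction energy of 14.1 kcal/mol in a conductor-like polarizable continuum model of acetonitrile, the phenoxy member one of 15.8 kcal/mol; the two differ by 1.7 kcal/mol, with the difluoromethyl member the lower.

On paper, the phenoxy member's reaction forwards and the difluoromethyl member's backwards add up to an exchange, whose energy is the phenoxy member's reaction energy less the difluoromethyl member's.

On going from the gas phase to the conductor-like model of acetonitrile the reaction energy of the difluoromethyl member shifts by +0.7 kcal/mol, the one of the phenoxy member by +0.3 kcal/mol; the difference was +2.1 kcal/mol and becomes +1.7 kcal/mol: a change of 0.4 kcal/mol.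

The count for this class covers 213 pairs built from 178 reactions: the median sizes are 1.1 kcal/mol for the shift of a reaction energy and 0.1 kcal/mol for the change of a difference; in eight pairs out of ten the change stays at 0.3 kcal/mol or less; for the 88 pairs that can be ranked in the gas phase, the ranking in the conductor-like model of acetonitrile is the same in 82, reversed in none and too close to call in 6; that count includes this pair.

In the case of one more pair from this class, take the difference as it stands in the gas phase and use that value in the conductor-like model of acetonitrile: eight pairs out of ten stay within 0.3 kcal/mol; of the 88 ranked pairs the ranking survives in 82; for a single reaction energy the median shift is 1.1 kcal/mol, two times the difference's 0.1 kcal/mol or more; what is measured is the change of medium, not the error of the continuum model.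

In this pair the difference changes by 0.4 kcal/mol, outside the rule's 0.3 kcal/mol; and the difluoromethyl member keeps the lower reaction energy from the gas phase to the conductor-like model of acetonitrile.

How often such an estimate holds was counted on some computed cases of the class; for further cases it may hold less often.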